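`N#C[C:7]([C:2]1=[C:8]([CH3:4])CCC1)=[O:1]>>N#C/[C:7](=[C:2]1\CCC[C:8]1=[CH2:4])[OH:1]`

`Fc1cccc([C:7]([C:2]2=[C:8]([CH3:4])CCC2)=[O:1])c1>>Fc1cccc(/[C:7](=[C:2]2\CCC[C:8]2=[CH2:4])[OH:1])c1`

Taken from left to right as drawn, each of the two reactions is a [1,5] sigmatropic shift of hydrogen from a methyl group, cis to the carbonyl group, to the oxygen of an enone or enal, giving a dienol.

The cyano member and the 3-fluorophenyl member have the same reacting atoms, under the same labels. Each left-hand side holds a five-membered carbon ring. On that ring, C2 and C8 are joined by a double bond. C8 bears the methyl carbon C4, which holds H4, and C2 bears the carbonyl carbon C7, double-bonded to O1. Each right-hand side holds a dienol: C8 carries C4 as a methylene end, and C7, double-bonded to C2, bears a hydroxyl group made up of O1 and the former H4.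

One bond is new on the right-hand side of both reactions, H4-O1, and one is gone, H4-C4. C4-C8 rises to a double bond, and so does C2-C7. C8-C2 drops to a single bond, and so does C7-O1.

The one group that is changed is the group on C7: a cyano group in the cyano member, a 3-fluorophenyl group in the 3-fluorophenyl member. In both members this group is bonded directly to C7, an atom whose bonds change. On the left-hand side it stands on the carbonyl carbon; on the right-hand side it stands on the carbon that bears the hydroxyl group and is double-bonded to C2.

For both members the reaction energy is taken between the reactant and the product, each at its lowest located minimum, right-hand side less left-hand side; only the medium changes; the reaction energies stay electronic and at B3LYP-D3(BJ)/def2-SVP; the four numbers rest on the structures optimised in the gas phase; lower means further towards the negative; at 1.0 kcal/mol or less apart, two reaction energies are too close to call.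

Taken in the gas phase, the reaction energy is 9.9 kcal/mol in the cyano member's case and 12.1 kcal/mol in the 3-fluorophenyl member's; the two differ by 2.2 kcal/mol, with the cyano member the lower.

In a conductor-like polarizable continuum model of acetonitrile the cyano member shows a reaction energy of 8.8 kcal/mol, the 3-fluorophenyl member one of 13.3 kcal/mol: the cyano member is lower in reaction energy by 4.5 kcal/mol.

The difference, the 3-fluorophenyl member's reaction energy less the cyano member's, is what a formal exchange would cost or give: the 3-fluorophenyl member's reaction forwards together with the cyano member's backwards.

The cyano member's reaction energy shifts by -1.1 kcal/mol between the gas phase and the conductor-like model of acetonitrile; the 3-fluorophenyl member's shifts by +1.2 kcal/mol; the difference was +2.2 kcal/mol and becomes +4.5 kcal/mol: a change of 2.3 kcal/mol.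

In this class, where 148 pairs of 120 reactions are counted, the median shift of a reaction energy is 1.1 kcal/mol in size, the median change of a difference 0.3 kcal/mol; eight in ten differences change by 0.7 kcal/mol or less; for the 89 pairs that can be ranked in the gas phase, the ranking in the conductor-like model of acetonitrile is the same in 85, reversed in none and too close to call in 4; this pair was itself counted for the class.

On a further pair from this class, take the difference as it stands in the gas phase and use that value in the conductor-like model of acetonitrile: eight pairs out of ten stay within 0.7 kcal/mol; of the 89 ranked pairs the ranking survives in 85; one reaction energy alone shifts by 1.1 kcal/mol in the median, at least double the 0.3 kcal/mol of a difference; the 0.7 kcal/mol reflects how the differences scatter, not how accurate the continuum model is.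

For this pair the rule is off by 2.3 kcal/mol, a miss outside the 0.7 kcal/mol that covers eight pairs in ten; the ranking is the same both times: the cyano member lies lower in the gas phase and in the conductor-like model of acetonitrile.

How often such an estimate holds was counted on some computed cases of the class; for further cases it may hold less often.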